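`C[C:6]1=[C:4](Br)[C@@:9]2(C(F)(F)F)[C:2](=O)[O:8][C@@H:5]1[CH:3]=[CH:7]2>>O=[C:2]=[O:8].C[c:6]1[cH:5][cH:3][cH:7][c:9](C(F)(F)F)[c:4]1Br`

`C[C:6]1=[C:4](Br)[C@@:9]2(F)[C:2](=O)[O:8][C@@H:5]1[CH:3]=[CH:7]2>>O=[C:2]=[O:8].C[c:6]1[cH:5][cH:3][cH:7][c:9](F)[c:4]1Br`

The pair shown is made of two reactions of a single class: each time, from left to right as drawn, a retro-Diels-Alder loss of carbon dioxide from the bicyclic adduct of a 2-pyrone and an alkyne.

In the trifluoromethyl member and the fluoro member alike, the left-hand side is one molecule: a bridged bicyclic lactone with C9 and C5 as its bridgeheads. Three two-atom bridges join them: C4 and C6, which carry the bromine and the methyl group; C7 and C3; and the lactone link, C2 with its carbonyl oxygen and O8. The right-hand side of each reaction is two molecules, carbon dioxide and a substituted benzene.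

Two bonds break, C9-C2 and C5-O8, in both reactions. No bond joins atoms that were apart on the left; the other changes lie in bonds already there. O8-C2 rises to a double bond, and carbon dioxide has C2 at its centre. C9, C4, C6, C5, C3 and C7 make up the benzene ring. C4-C6 and C7-C3, drawn double on the left, and C9-C4, C9-C7, C5-C6 and C3-C5, drawn single there, are its ring bonds on the right.

The one group changed from member to member is on C9: a trifluoromethyl group in the trifluoromethyl member, a fluorine atom in the fluoro member. On the left it sits on a bridgehead, directly on an atom whose bond to C2 breaks, and C5-O8 lies further off. On the right it sits on the ring carbon C9, next to C4, which bears the bromine, and across the ring from C5.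

Lower means more negative or less positive, and a lower member is named only where the two differ by more than 1.0 kcal/mol; structures are not part of the comparison: reactants and products are those optimised at B3LYP-D3(BJ)/def2-SVP for both levels; either member's reaction energy is a difference between the separate, relaxed molecules of the two sides: right-hand side less left-hand side; only the level changes; the reaction energies stay electronic and in the gas phase.

Taken at M06-2X/def2-TZVP, the reaction energy is -48.0 kcal/mol in the trifluoromethyl member's case and -49.2 kcal/mol in the fluoro member's: the fluoro member is lower in reaction energy by 1.2 kcal/mol.

At ωB97M-V/def2-TZVP the trifluoromethyl member shows a reaction energy of -45.3 kcal/mol, the fluoro member one of -46.6 kcal/mol: a difference of 1.3 kcal/mol, and the fluoro member lies lower.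

The difference, the fluoro member's reaction energy less the trifluoromethyl member's, is itself a reaction energy: that of a formal exchange, the fluoro member's reaction run forwards and the trifluoromethyl member's run backwards.

The shifts from M06-2X/def2-TZVP to ωB97M-V/def2-TZVP are +2.7 kcal/mol (the trifluoromethyl member) and +2.6 kcal/mol (the fluoro member); with its sign, the difference is -1.2 kcal/mol before and -1.3 kcal/mol after the change, 0.1 kcal/mol apart.

From 247 reactions of this class 329 pairs were formed and counted: one reaction energy shifts by 2.7 kcal/mol and a pair's difference by 0.2 kcal/mol (median sizes); in eight pairs out of ten the difference changes by 0.3 kcal/mol at most; ranking is possible at M06-2X/def2-TZVP for 245 pairs: at ωB97M-V/def2-TZVP the ranking comes out the same in 231, opposite in none, too close to call in 14; the pairs counted for the class include this pair.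

If a further pair from the class is to be judged, take the difference at ωB97M-V/def2-TZVP to be its value at M06-2X/def2-TZVP: within 0.3 kcal/mol of that value eight times out of ten; in 231 of the 245 ranked pairs the lower member stays the same; for a single reaction energy the median shift is 2.7 kcal/mol: at least twice a difference's 0.2 kcal/mol; the counts compare one setting with the other and give no verdict on either level.

This pair's own difference changes by 0.1 kcal/mol between the two settings, within the rule's 0.3 kcal/mol; the ranking is the same both times: the fluoro member lies lower at M06-2X/def2-TZVP and at ωB97M-V/def2-TZVP.

How often such an estimate holds was counted on some computed cases of the class; for further cases it may hold less often.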